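Student: In `C[CH:2]=[O:6].C=C(C)[CH:1](C)[NH2:4]>>[H]/[N:4]=[C:1](/C)C(=C)C.C[CH2:2][OH:6]`, which bonds have to be made and broken, and what barrier comes with that?

Tutor: The class of this step gathers steps that start from two molecules, drawn from a public data set and recomputed alike, in each of which, as here, a carbon-hydrogen bond forms, a hydrogen-oxygen bond forms, a carbon-hydrogen bond breaks, a hydrogen-nitrogen bond breaks, a carbon-nitrogen single bond becomes a double bond and a carbon-oxygen double bond becomes a single bond. The class takes in which changing bonds share an atom and leaves out all else in a structure; in size the members go up to 9 non-hydrogen atoms.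

C2-H1 and O6-H4 are the two bonds to make, H1-C1 and H4-N4 the two to break. The aldehyde is acetaldehyde, `C[CH:2]=[O:6]`: C2 carries a methyl group and one hydrogen and is double-bonded to O6, which bears nothing further. The other molecule is a primary amine, `C=C(C)[CH:1](C)[NH2:4]`. Its C1 carries H1, a methyl group, an isopropenyl group and N4, and N4 carries H4 and another hydrogen. H1 passes from C1 to C2, and H4 passes from N4 to O6. At the saddle point the reacting atoms form a ring of six atoms: C1, H1, C2, O6, H4 and N4. C1-N4 rises to a double bond and C2-O6 drops to a single bond. The products are the imine `[H]/[N:4]=[C:1](/C)C(=C)C`, whose C1 now bears no hydrogen and whose N4 bears one, and ethanol, `C[CH2:2][OH:6]`, whose C2 now bears the former H1 and whose O6 bears the former H4.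

Counted from the separated molecules: electronic energies, gas phase, geometries from B3LYP-D3(BJ)/def2-SVP throughout. Between M06-2X/def2-TZVP and ωB97M-V/def2-TZVP this step's barrier moves by +1.2 kcal/mol: from 30.7 kcal/mol to 31.9 kcal/mol. Its class, 47 steps computed alike, has a median of +1.3 kcal/mol for that change, with eight of ten from +0.7 kcal/mol to +2.2 kcal/mol: this step lies inside that span. The barrier at ωB97M-V/def2-TZVP of a next step computed alike is estimated by its barrier at M06-2X/def2-TZVP with the class's median added, give or take 0.9 kcal/mol: the sum lay that near in eight of ten or more of the steps counted. On this step itself the barrier at M06-2X/def2-TZVP lies 1.2 kcal/mol from the one at ωB97M-V/def2-TZVP; the median added brings it to 32.0 kcal/mol, 0.1 kcal/mol away: within the allowance. This step belongs to the 47 steps counted.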